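Take the reaction as drawn, `C/[N+:8]([O-:5])=[CH:1]/c1cccs1.N#C[C:3](C#N)=[CH2:9]>>C[N:8]1[O:5][CH2:9][C:3](C#N)(C#N)[C@@H:1]1c1cccs1`, and look at what sits on the reacting atoms. C1 carries a thiophene ring and one hydrogen, and a double bond ties it to N8. N8 bears a methyl group and the formal positive charge, and O5, attached to N8, bears the formal negative charge. In the other partner, C3 holds two cyano groups, and a double bond joins it to C9, a methylene end.

What has to change? Two bonds form, C1-C3 and O5-C9. C1-N8 drops to a single bond, and so does C3-C9. The drawn product holds a five-membered ring with nitrogen and oxygen side by side.

The step drawn here, read from left to right, is a 1,3-dipolar cycloaddition of a nitrone to an alkene.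

So you have some open questions. How high is the barrier? Does that number move when the level of theory changes on the same geometries? What does a continuum solvent do to it? And where does the step end up?

Be careful with the phrase "the barrier". One saddle point can have several correct numbers quoted for it, so which one are you quoting? For this class, energies are given in electronic energy at ωB97M-V/def2-TZVP//B3LYP-D3(BJ)/def2-SVP in the gas phase and a barrier is counted from the complex of the two partners, unless something else is named. On that footing, the step has a barrier of 11.0 kcal/mol at ωB97M-V/def2-TZVP//B3LYP-D3(BJ)/def2-SVP in the gas phase, in electronic energy, above the complex of the two partners.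

Now hold the structures still and swap the method. What do you get? With the saddle point and the minima on both sides kept as optimised at B3LYP-D3(BJ)/def2-SVP, the barrier in electronic energy above the complex of the two partners in the gas phase comes to 11.3 kcal/mol at B3LYP-D3(BJ)/def2-SVP, 10.7 kcal/mol at M06-2X/def2-TZVP, 7.6 kcal/mol at PBE0-D3(BJ)/def2-SVP, 12.5 kcal/mol at ωB97X-D/6-311+G(d,p) and 11.0 kcal/mol at ωB97M-V/def2-TZVP.

Next, measure each against the level that produced the geometries. Start with the second entry in that row. Going from B3LYP-D3(BJ)/def2-SVP to M06-2X/def2-TZVP//B3LYP-D3(BJ)/def2-SVP, in electronic energy in the gas phase, moves the barrier, counted from the complex of the two partners, by 0.6 kcal/mol: the two values count as about the same. And the third entry? Going from B3LYP-D3(BJ)/def2-SVP to PBE0-D3(BJ)/def2-SVP//B3LYP-D3(BJ)/def2-SVP, in electronic energy in the gas phase, lowers the barrier, counted from the complex of the two partners, by 3.7 kcal/mol. What about the fourth? Going from B3LYP-D3(BJ)/def2-SVP to ωB97X-D/6-311+G(d,p)//B3LYP-D3(BJ)/def2-SVP, in electronic energy in the gas phase, raises the barrier, counted from the complex of the two partners, by 1.2 kcal/mol.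

Finally, change the medium and keep the method. Begin with one solvent and its first model. At B3LYP-D3(BJ)/def2-SVP, in electronic energy, a conductor-like polarizable continuum model of toluene in place of the gas phase lowers the barrier, counted from the complex of the two partners, by 1.3 kcal/mol. What does the second model of that solvent give? At B3LYP-D3(BJ)/def2-SVP, in electronic energy, the SMD (solvation model based on density) continuum model of toluene in place of the gas phase lowers the barrier, counted from the complex of the two partners, by 1.4 kcal/mol. Now turn to the other solvent. At B3LYP-D3(BJ)/def2-SVP, in electronic energy, a conductor-like polarizable continuum model of acetonitrile in place of the gas phase lowers the barrier, counted from the complex of the two partners, by 2.6 kcal/mol. And its second model? At B3LYP-D3(BJ)/def2-SVP, in electronic energy, the SMD (solvation model based on density) continuum model of acetonitrile in place of the gas phase lowers the barrier, counted from the complex of the two partners, by 3.2 kcal/mol.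

Where does the step lead? The path shows a 0.3 kcal/mol reaction energy at B3LYP-D3(BJ)/def2-SVP in the gas phase, in electronic energy, between the minima at the two ends of the path. The path has a -10.9 kcal/mol reaction energy at ωB97M-V/def2-TZVP//B3LYP-D3(BJ)/def2-SVP in the gas phase, in electronic energy, between the minima at the two ends of the path.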